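Let us start with what we can read off the board. The methyl member is drawn as `C[C:1]1=[CH:6]C[CH:2]=[CH:7]1.FC[CH:3]=[O:5]>>C[C:1]1=[CH:7][C@H:2]2C[C@@H:6]1[O:5][C@H:3]2CF`, and in the phenyl member `[CH:2]1=[CH:7][C:1](c2ccccc2)=[CH:6]C1` takes the place of `C[C:1]1=[CH:6]C[CH:2]=[CH:7]1`, while the partner `[O:5]=[CH:3]CF` stays the same. The five-membered ring holds the diene C6, C1, C7, C2, and the group we vary sits on C1. C1 takes on no new bond of its own. It stands next to C6, the carbon that picks up the aldehyde oxygen O5 as C6-O5 forms. C2-C3 forms at the other end of the diene, and C3 carries the fluoromethyl group. In the drawn product C3-O5, C1-C6 and C2-C7 each drop to a single bond, and C7-C1 rises to a double bond. At the transition state the reacting atoms form a ring of six atoms, endo in both members.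

From these structures the forecaster reasoned that extra electron density in the diene should help against a moderately electron-poor aldehyde. It thought a methyl group would push only weakly. The forecaster pictured the oxygen end of the aldehyde drawing charge from the diene, and it argued that a phenyl group at C1 would stabilise developing positive character there better than a methyl group could (a mistaken premise, since the aldehyde's electrophilic end is C3, whose bonding to C2 would put positive character on C6 and C7 rather than on C1). Phenyl should also bring a penalty in size, and some of its conjugation should be lost on the way to the transition state. The forecaster concluded that the conjugation would outweigh that penalty only slightly because the phenyl group would sit beside the carbon that bonds to oxygen, and would not sit on it. It expected the phenyl member to have the lower barrier, and it expected a small gap between the two.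

The setting, unless another is named: electronic energy, ωB97M-V/def2-TZVP//B3LYP-D3(BJ)/def2-SVP, the gas phase, with a barrier measured from the separated molecules. The blind forecast that the phenyl member would have the lower barrier holds: the barrier in electronic energy above the separated molecules at ωB97M-V/def2-TZVP//B3LYP-D3(BJ)/def2-SVP in the gas phase for the phenyl member, 15.6 kcal/mol, is lower than that for the methyl member, 16.8 kcal/mol. As for the size of the gap, the blind forecast of 1.5 kcal/mol for the gap by which the phenyl member would lie below the other, both barriers taken in electronic energy above the separated molecules at ωB97M-V/def2-TZVP//B3LYP-D3(BJ)/def2-SVP in the gas phase, came out 0.3 kcal/mol too large, which counts as a hit. Going from one member to the other, the barrier in electronic energy above the separated molecules at ωB97M-V/def2-TZVP//B3LYP-D3(BJ)/def2-SVP in the gas phase of the phenyl member lies 1.2 kcal/mol below that of the methyl member.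

Now we look at each saddle point in turn, beginning with its place on the path: the transition state is central in both members. We ask about C6-O5, the bond beside the group we changed, and then about C2-C3 at the other end of the diene. Bond orders are Wiberg bond orders in the IAO basis, at B3LYP-D3(BJ)/def2-SVP. The two members are about the same in the mean share of their change in bond order that the two forming bonds have made, the share of its change in bond order that C2-C3 has made, the share of its change in bond order that C6-O5 has made and the synchronicity, all at the transition state.

Where the step ends is the next thing we write on the board: the reaction energy in electronic energy between the separate, relaxed molecules of the two sides at ωB97M-V/def2-TZVP//B3LYP-D3(BJ)/def2-SVP in the gas phase for the methyl member, -15.6 kcal/mol, and that for the phenyl member, -16.4 kcal/mol, are about the same. The board also takes a second pair of barriers: the barrier in electronic energy above the separated molecules at B3LYP-D3(BJ)/def2-SVP in the gas phase for the methyl member, 12.4 kcal/mol, and that for the phenyl member, 11.6 kcal/mol, are about the same.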